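To answer your question, start at the chlorophenyl end of `c1cc2c(n(CCCN3CCC(c4[c:3]([NH:2][C:5](C)=[O:4])cccc4)CC3)c(-c3ccc(cc3)Cl)n2)cc1`, molecule A. That ring sits on a benzimidazole, whose ring nitrogen carries a propyl chain to the nitrogen of a piperidine. The opposite carbon of the piperidine holds a benzene ring, and the neighbouring ring carbon, C3, bears N2. N2 holds H2 and C5, and C5 holds O4 and a methyl group: there is the moving part, C5-N2. Now walk `c1n(c2ccccc2c1[C:6](=[O:10])[C:9](=[O:12])[NH:11][c:8]1c2c(ccc1)c(ccc2)O)C`, molecule B, from its methylated indole nitrogen. A carbon of the pyrrole ring of the indole bears C6, a ketone carbon with O10, and C6 is bonded to C9, which holds O12 and N11. N11 holds H11 and C8, a carbon of a naphthalene with a hydroxyl group on its other ring. In each the step is a turn about the carbon-nitrogen bond in an N-aryl amide. Both nitrogens carry a hydrogen and an aromatic carbon, and both carbonyl carbons at the axis carry an oxygen. The neighbours part ways: C5 has a methyl group where C9 has the ketone carbon, and C3 has a piperidine beside it where C8 belongs to fused rings. These molecules differ in more than the groups next to the axis. For the numbers, keep to one source. The origin of both geometries and energies is a neural network potential, OrbMol v2. Each path here runs from a starting form over a top to a finish. Energies are gas-phase electronic energy, counted from the starting form. The calculation gives a climb of 15.0 kcal/mol to the saddle point for molecule A and a 22.7 kcal/mol barrier for molecule B. A single starting conformer stands behind each barrier. Follow the atoms of the first drawing. C3 and H2 of molecule A trade places: C3 is on the side of O4 at the outset, H2 at the finish. C5-N2 of molecule A is 1.37 Å at the outset, 1.45 Å at the top and 1.37 Å at the finish. A turn about N2-C3 of molecule A comes with the motion. End minus start of molecule A is 0.2 kcal/mol, too little to call one the lower. The potential mimics ωB97M-V/def2-TZVPD. Turn now to the second drawing. The side of O12 of molecule B is held by C8 at the outset and by H11 at the finish. C9-N11 of molecule B reads 1.43 Å at the top, against 1.35 Å at the outset and 1.36 Å at the finish. At the outset the contact H11···O10 of molecule B is 2.1 Å, at the top 3.5 Å, at the finish 3.8 Å. A turn about C6-C9 of molecule B comes with the motion, and a turn about N11-C8 of molecule B comes with the motion. The second minimum of molecule B sits 4.9 kcal/mol above the first. Each molecule has one located saddle point here, and others may exist. Now set the pair side by side. Molecule B has the higher barrier, 7.7 kcal/mol above that of molecule A.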